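`C/[CH:7]=[CH:5]/[CH:6]=[CH2:2].C[C:1]#[C:3]C#N>>C[C@@H:7]1[CH:5]=[CH:6][CH2:2][C:3](C#N)=[C:1]1C`

`CCS/[CH:7]=[CH:5]/[CH:6]=[CH2:2].C[C:1]#[C:3]C#N>>CCS[C@H:7]1[CH:5]=[CH:6][CH2:2][C:3](C#N)=[C:1]1C`

Read from left to right, both reactions drawn here are of one class: each is a Diels-Alder reaction with an alkyne as the dienophile.

The single change between the two structures sits on C7: the methyl member carries a methyl group there, the ethylthio member an ethylthio group, bound to C7 through its sulfur. Everything else in the drawings is the same. Each diene is an open chain of four carbons, C7, C5, C6 and C2, with double bonds C5-C7 and C2-C6, and C2 is a methylene end. The partner in both reactions is one alkyne, with a triple bond C3-C1, a methyl group on C1 and a cyano group on C3. Two bonds form, C2-C3 and C7-C1, and no bond breaks outright. C5-C7 drops to a single bond, C2-C6 drops to a single bond, C6-C5 rises to a double bond, and C3-C1 drops to a double bond. The changed group stands directly on C7, an atom that takes one of the new bonds. Each product is a six-membered carbon ring with double bonds C6-C5 and C3-C1 and a methylene at C2. C3 holds the cyano group, C1 the methyl group from the alkyne, and C7, a stereocentre with one hydrogen, the methyl or ethylthio group.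

Which barrier is the lower is said only for gaps over 1.0 kcal/mol; either member's barrier starts from the separated molecules; one set of geometries, from B3LYP-D3(BJ)/def2-SVP, serves both levels; the barriers are given in electronic energy, in the gas phase.

The methyl member's barrier stands at 18.7 kcal/mol and the ethylthio member's at 17.5 kcal/mol at B3LYP-D3(BJ)/def2-SVP; the ethylthio member's is the lower by 1.2 kcal/mol.

For the methyl member the barrier at B3LYP-D3(BJ)/def2-TZVP is 21.0 kcal/mol, for the ethylthio member it is 20.3 kcal/mol: 0.7 kcal/mol apart, and so too close to call.

Set against B3LYP-D3(BJ)/def2-SVP, B3LYP-D3(BJ)/def2-TZVP moves the methyl member's barrier by +2.3 kcal/mol and the ethylthio member's by +2.8 kcal/mol; the gap, the ethylthio member's barrier less the methyl member's, goes from -1.2 kcal/mol to -0.7 kcal/mol: a move of 0.5 kcal/mol.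

Among 215 counted pairs that 239 reactions of the class form, barriers move by 2.5 kcal/mol in the median, gaps by 0.2 kcal/mol, each taken without its sign; in eight of ten pairs the gap moves by 0.5 kcal/mol at most; taken over the 138 pairs whose gap is called at B3LYP-D3(BJ)/def2-SVP: the same order at B3LYP-D3(BJ)/def2-TZVP in 124, the other order in none, too close to call in 14; the class's count takes in this pair too.

If a further pair of this class is in question, carry the gap over from B3LYP-D3(BJ)/def2-SVP to B3LYP-D3(BJ)/def2-TZVP unchanged and allow 0.5 kcal/mol, which covers eight cases of ten; a single barrier is another matter: its median move, 2.5 kcal/mol, is at least twice the gap's, 0.2 kcal/mol; what is counted is what the change of level does to a pair's gap, not the error of either level.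

With 0.5 kcal/mol, the move of this pair's gap lies within the allowance of 0.5 kcal/mol; the ethylthio member has the lower barrier at B3LYP-D3(BJ)/def2-SVP; at B3LYP-D3(BJ)/def2-TZVP the two are too close to call.

How often such an estimate holds was counted on some computed cases of the class; for further cases it may hold less often.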